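Which of the two new bonds has come further by the time this step reaches its transition state? Here is the reaction as drawn: `FC(F)(F)C[C:9]#[CH:6].C1CO[BH:4]O1>>FC(F)(F)C[C:9](=[CH2:6])[B:4]1OCCO1`. As drawn, from left to right, this step is a hydroboration of an alkyne by a free monomeric borane, boron and hydrogen adding to one side over four centres. Partner A is `[CH:6]#[C:9]CC(F)(F)F`, which bears C6 and C9, and partner B is `[BH:4]1OCCO1`, which bears H4 and B4.

Reading the drawing, partner A has a triple bond at the end of a chain, with C6 as the terminal carbon and C9 as the inner one. C9 also carries a methylene group, and that methylene carries the trifluoromethyl group. Partner B is a five-membered ring. B4 carries H4 and is bonded to both ring oxygens. C9-B4 forms, C6-H4 forms, and B4-H4 breaks. C9-C6 is drawn triple on the left and double on the right. So boron ends up on the inner carbon and the hydrogen on the terminal one. That leaves me with plain questions: how stretched are these bonds at the transition state, how far has each one travelled, which partner hands over electrons, and what does the whole thing cost?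

Start with the distances. The optimised structure has lengths of 1.75 Å for C9-B4 and 1.67 Å for C6-H4 and 1.28 Å for B4-H4 at the transition state. For scale, partner B brings B4-H4 measuring 1.20 Å at the reactant end of the path. The product carries C9-B4 measuring 1.56 Å at the product end of the path and C6-H4 measuring 1.09 Å.

Now the bonds themselves. Bond orders are Wiberg bond orders in the IAO basis and charges are IAO charges, at B3LYP-D3(BJ)/def2-SVP. C9-B4 has made 52% of its change in bond order at the transition state. C6-H4 has made 19% of its change in bond order. B4-H4 has made 33% of its change in bond order. Putting the two new bonds side by side, at the transition state, C6-H4 is less advanced than C9-B4, because the bond order of C6-H4 at the transition state, 0.18, is smaller than that of C9-B4, 0.51.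

And where does this point sit between the two ends? The three forming and breaking bonds have made 35% of their change in bond order on average at the transition state, and this is an early transition state. Does the path stop anywhere on the way? The path has a single stage, with a synchronicity of 0.75 at the transition state.

Which partner hands over electrons? Looking at the separate molecules, the gap from the HOMO of partner B to the LUMO of partner A at B3LYP-D3(BJ)/def2-SVP, 8.2 eV, is smaller than the gap from the HOMO of partner A to the LUMO of partner B at B3LYP-D3(BJ)/def2-SVP, 8.7 eV. Counting the charge on each molecule, partner A has given up 0.19 e of charge at the transition state, and partner B has taken up 0.19 e of charge at the transition state. The terminal carbon C6 shows a charge of -0.20 e on C6 at the reactant end of the path and a charge of -0.06 e on C6 at the transition state.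

Now the price. How high is the climb, and where does the step end? What follows is free energy (low modes after Grimme, 1 M) at ωB97M-V/def2-TZVP on geometries from B3LYP-D3(BJ)/def2-SVP in the gas phase, with each barrier counted from the separated molecules, wherever nothing else is named. The calculation gives a 44.4 kcal/mol barrier at ωB97M-V/def2-TZVP//B3LYP-D3(BJ)/def2-SVP in the gas phase, in free energy (low modes after Grimme, 1 M), above the separated molecules. The step ends with a -36.4 kcal/mol reaction energy at ωB97M-V/def2-TZVP//B3LYP-D3(BJ)/def2-SVP in the gas phase, in free energy (low modes after Grimme, 1 M), between the separate, relaxed molecules of the two sides.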